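`CCO[C:3]([S:4][CH2:2][CH:6]=[CH2:9])=[CH2:8]`

Six atoms carry every change of this step: C8, C3, S4, C2, C6 and C9, and at the saddle point these reacting atoms form a ring of six atoms in a chair shape. The reactant `CCO[C:3]([S:4][CH2:2][CH:6]=[CH2:9])=[CH2:8]` holds an ethoxy group on C3, which is doubly bonded to the methylene carbon C8 and singly bonded to S4; the sulfur bears an allyl group made of C2, C6 and the terminal C9. In the product `CCO[C:3](=[S:4])[CH2:8][CH2:9][CH:6]=[CH2:2]` the allyl group is attached through its other end. Read off the two drawings, C8-C9 forms and S4-C2 breaks. Around them, C3-S4 rises to a double bond and C2-C6 rises to a double bond, while C8-C3 drops to a single bond and C6-C9 drops to a single bond. One bond forms, one breaks, and the whole step is `CCO[C:3]([S:4][CH2:2][CH:6]=[CH2:9])=[CH2:8]>>CCO[C:3](=[S:4])[CH2:8][CH2:9][CH:6]=[CH2:2]`.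

The saddle point and the minima on both sides were optimised at B3LYP-D3(BJ)/def2-SVP in the gas phase, and every other level enters as a single point on those structures. How high is the barrier of this step, and how does the number differ from one level to another? By convention, what follows is electronic energy at B3LYP-D3(BJ)/def2-SVP in the gas phase wherever nothing else is named, with each barrier counted from the reactant at its lowest located minimum.

The shifts come before the barriers themselves, beginning with the change of basis set. Set against B3LYP-D3(BJ)/def2-SVP, B3LYP-D3(BJ)/def2-TZVP//B3LYP-D3(BJ)/def2-SVP raises the barrier, counted from the reactant at its lowest located minimum, by 1.7 kcal/mol, both in electronic energy in the gas phase. With the basis set of the geometry kept, set against B3LYP-D3(BJ)/def2-SVP, PBE0-D3(BJ)/def2-SVP//B3LYP-D3(BJ)/def2-SVP raises the barrier, counted from the reactant at its lowest located minimum, by 1.3 kcal/mol, both in electronic energy in the gas phase. Two levels of a further kind remain. Set against B3LYP-D3(BJ)/def2-SVP, ωB97X-D/def2-SVP//B3LYP-D3(BJ)/def2-SVP raises the barrier, counted from the reactant at its lowest located minimum, by 6.0 kcal/mol, both in electronic energy in the gas phase. For the other of the two, set against B3LYP-D3(BJ)/def2-SVP, ωB97X-D/6-311+G(d,p)//B3LYP-D3(BJ)/def2-SVP raises the barrier, counted from the reactant at its lowest located minimum, by 6.8 kcal/mol, both in electronic energy in the gas phase.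

What are the barriers themselves? The geometry's own level yields a barrier in electronic energy above the reactant at its lowest located minimum at B3LYP-D3(BJ)/def2-SVP in the gas phase that comes to 16.9 kcal/mol. The single point next in the order has a barrier in electronic energy above the reactant at its lowest located minimum at B3LYP-D3(BJ)/def2-TZVP//B3LYP-D3(BJ)/def2-SVP in the gas phase that comes to 18.5 kcal/mol. Then comes a barrier in electronic energy above the reactant at its lowest located minimum at PBE0-D3(BJ)/def2-SVP//B3LYP-D3(BJ)/def2-SVP in the gas phase that comes to 18.2 kcal/mol. The fourth entry is a barrier in electronic energy above the reactant at its lowest located minimum at ωB97X-D/def2-SVP//B3LYP-D3(BJ)/def2-SVP in the gas phase that comes to 22.9 kcal/mol. The series closes with a barrier in electronic energy above the reactant at its lowest located minimum at ωB97X-D/6-311+G(d,p)//B3LYP-D3(BJ)/def2-SVP in the gas phase that comes to 23.7 kcal/mol.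

What does the exchange of the bonds return in energy between the two sides? The calculation finds a reaction energy of -18.4 kcal/mol in electronic energy between the separate, relaxed molecules of the two sides at B3LYP-D3(BJ)/def2-SVP in the gas phase. In the same order of levels, the next value is a reaction energy of -15.4 kcal/mol in electronic energy between the separate, relaxed molecules of the two sides at B3LYP-D3(BJ)/def2-TZVP//B3LYP-D3(BJ)/def2-SVP in the gas phase. It is succeeded by a reaction energy of -19.4 kcal/mol in electronic energy between the separate, relaxed molecules of the two sides at PBE0-D3(BJ)/def2-SVP//B3LYP-D3(BJ)/def2-SVP in the gas phase. The fourth value is a reaction energy of -20.0 kcal/mol in electronic energy between the separate, relaxed molecules of the two sides at ωB97X-D/def2-SVP//B3LYP-D3(BJ)/def2-SVP in the gas phase. The remaining single point has a reaction energy of -18.3 kcal/mol in electronic energy between the separate, relaxed molecules of the two sides at ωB97X-D/6-311+G(d,p)//B3LYP-D3(BJ)/def2-SVP in the gas phase.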